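`CC/[N:3]=[C:5](\C)[O:9][C:6](=O)c1ccccc1Cl`

Exam question: what changes in the shift of C6 from O9 to N3 when the 2-chlorophenyl ring on C6 is exchanged for a 4-(trifluoromethyl)phenyl ring?

Both reactions share everything outside that ring. N3 carries an ethyl group and is double-bonded to C5; C5 carries a methyl group and is bonded to O9; O9 is bonded to C6, which also carries a carbonyl oxygen and the aromatic ring. The two reactants are `CC/N=C(\C)OC(=O)c1ccccc1Cl` and `CC/N=C(\C)OC(=O)c1ccc(C(F)(F)F)cc1`, and the reaction of the 2-chlorophenyl member, as drawn, is `CC/[N:3]=[C:5](\C)[O:9][C:6](=O)c1ccccc1Cl>>CC[N:3]([C:5](C)=[O:9])[C:6](=O)c1ccccc1Cl`. The other member runs the same way, with the same atom labels. In each, N3-C6 forms and O9-C6 breaks, and N3 ends up bonded to the ethyl group, C5 and C6. Around these two bonds, C5-O9 rises to a double bond and C5-N3 drops to a single bond.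

The group that varies stands directly on C6, an atom that gains one bond and loses another. In the 2-chlorophenyl member a chlorine atom sits on the ring carbon next to the one attached to C6; in the 4-(trifluoromethyl)phenyl member a trifluoromethyl group sits on the ring carbon opposite that attachment. Two questions are open. What does the exchange do to the barrier? And what does it do to the transition state and to the end of the step?

Energies are given in electronic energy at ωB97M-V/def2-TZVP//B3LYP-D3(BJ)/def2-SVP in the gas phase and a barrier is counted from the reactant at its lowest located minimum, unless something else is named. On the barrier, from the 2-chlorophenyl member to the 4-(trifluoromethyl)phenyl member the barrier in electronic energy above the reactant at its lowest located minimum at ωB97M-V/def2-TZVP//B3LYP-D3(BJ)/def2-SVP in the gas phase goes up by 3.4 kcal/mol, from 17.9 kcal/mol to 21.3 kcal/mol.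

Now the two transition states. Charges are IAO charges and bond orders are Wiberg bond orders in the IAO basis, at B3LYP-D3(BJ)/def2-SVP. Where on the path does each transition state stand? The transition state is central in both members. The group stands on C6, and the two bonds at C6 are the ones to ask about. How far has O9-C6 come, set against N3-C6, in the 4-(trifluoromethyl)phenyl member? At the transition state of the 4-(trifluoromethyl)phenyl member, O9-C6 and N3-C6 are about equally far along. How evenly do the bonds change in each reaction? The 2-chlorophenyl member shows a synchronicity of 0.93 at the transition state of the 2-chlorophenyl member, and the 4-(trifluoromethyl)phenyl member shows a synchronicity of 0.98 at the transition state of the 4-(trifluoromethyl)phenyl member. What of the progress of the bonds and the charges on the reacting atoms? The two members are about the same in the mean share of their change in bond order that the two forming and breaking bonds have made, the charge on N3, the charge on O9 and the charge on C6, all at the transition state.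

Where does the step end? The reaction energy in electronic energy between the reactant and the product, each at its lowest located minimum at ωB97M-V/def2-TZVP//B3LYP-D3(BJ)/def2-SVP in the gas phase for the 4-(trifluoromethyl)phenyl member, -12.9 kcal/mol, is higher than that for the 2-chlorophenyl member, -17.8 kcal/mol. As for the level used for the geometries, the barrier in electronic energy above the reactant at its lowest located minimum at B3LYP-D3(BJ)/def2-SVP in the gas phase for the 4-(trifluoromethyl)phenyl member, 20.4 kcal/mol, is higher than that for the 2-chlorophenyl member, 16.4 kcal/mol.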